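`Clc1ccc([C:4]#[N+:9][S-:6])cc1.c1coc([C:8]#[CH:2])n1`

I look at the drawing. C4 carries a chlorophenyl ring and is triply bonded to N9, and N9 carries S6. In the other molecule C8 carries an oxazole ring, C2 carries only its hydrogen, and a triple bond joins the two. Here is the step: `Clc1ccc([C:4]#[N+:9][S-:6])cc1.c1coc([C:8]#[CH:2])n1>>Clc1ccc(-[c:4]2[n:9][s:6][c:8](-c3ncco3)[cH:2]2)cc1`. As drawn, from left to right, this step is a 1,3-dipolar cycloaddition of a nitrile sulfide to an alkyne. Two bonds form, C4-C2 and S6-C8. The product holds a new five-membered ring with nitrogen and sulfur side by side, and it carries both outer rings.

What should the height of the climb be? The forecaster reasoned that the nitrile sulfide was a high-energy, short-lived dipole with a small gap between its frontier orbitals. It expected a low barrier from that small gap. The chlorophenyl group should lower the dipole's empty orbital slightly, and the oxazole ring should make the alkyne a somewhat better acceptor. For the overall change the forecaster expected a strongly negative reaction energy. It reasoned that a weak alkyne pi bond and the fragile dipole would be traded for two new sigma bonds and an aromatic ring conjugated with two aryl rings. It also thought the unstable dipole should push that value further down.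

Now I need numbers. Energies are given in electronic energy at ωB97M-V/def2-TZVP//B3LYP-D3(BJ)/def2-SVP in the gas phase, unless something else is named, and a barrier is counted from the separated molecules. The saddle point comes out with an 8.8 kcal/mol barrier in electronic energy above the separated molecules at ωB97M-V/def2-TZVP//B3LYP-D3(BJ)/def2-SVP in the gas phase. The blind forecast of 11.0 kcal/mol for the barrier in electronic energy above the separated molecules at ωB97M-V/def2-TZVP//B3LYP-D3(BJ)/def2-SVP in the gas phase lies 2.2 kcal/mol over the calculated value.

That is the bare electronic energy, and I move away from it one kind at a time. Adding the zero-point term brings a 9.2 kcal/mol barrier in electronic energy with zero-point energy above the separated molecules at ωB97M-V/def2-TZVP//B3LYP-D3(BJ)/def2-SVP in the gas phase. For enthalpy I get a 9.1 kcal/mol barrier in enthalpy above the separated molecules at ωB97M-V/def2-TZVP//B3LYP-D3(BJ)/def2-SVP in the gas phase.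

The free energy of activation is the gap in Gibbs free energy between the saddle point and the separated molecules, at a stated temperature and standard state. The calculation arrives at a 20.9 kcal/mol barrier in free energy (harmonic, 1 atm) above the separated molecules at ωB97M-V/def2-TZVP//B3LYP-D3(BJ)/def2-SVP in the gas phase. Going from electronic energy to free energy (harmonic, 1 atm) at B3LYP-D3(BJ)/def2-SVP in the gas phase raises the barrier, counted from the separated molecules, by 12.1 kcal/mol. Treating the low modes after Grimme brings a 22.2 kcal/mol barrier in free energy (low modes after Grimme, 1 atm) above the separated molecules at ωB97M-V/def2-TZVP//B3LYP-D3(BJ)/def2-SVP in the gas phase. I return to the harmonic treatment and change the standard state, which brings a 19.0 kcal/mol barrier in free energy (harmonic, 1 M) above the separated molecules at ωB97M-V/def2-TZVP//B3LYP-D3(BJ)/def2-SVP in the gas phase. With the Grimme treatment and that same standard state I reach a 20.3 kcal/mol barrier in free energy (low modes after Grimme, 1 M) above the separated molecules at ωB97M-V/def2-TZVP//B3LYP-D3(BJ)/def2-SVP in the gas phase.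

Now I turn to where the step leads. The path ends with a reaction energy of -84.2 kcal/mol in electronic energy between the minima at the two ends of the path at ωB97M-V/def2-TZVP//B3LYP-D3(BJ)/def2-SVP in the gas phase. It also carries a reaction energy of -75.6 kcal/mol in electronic energy between the minima at the two ends of the path at B3LYP-D3(BJ)/def2-SVP in the gas phase. The two sides yield a reaction energy of -91.3 kcal/mol in electronic energy between the separate, relaxed molecules of the two sides at ωB97M-V/def2-TZVP//B3LYP-D3(BJ)/def2-SVP in the gas phase. The blind forecast of -66.0 kcal/mol for the reaction energy in electronic energy between the separate, relaxed molecules of the two sides at ωB97M-V/def2-TZVP//B3LYP-D3(BJ)/def2-SVP in the gas phase lies 25.3 kcal/mol over the calculated value.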